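`C[O:6][CH:9]([C:1](O)=[O:7])[CH:8]=[C:2]=O`

I start with the bonds. Two must be made: C1-O6 forms and C2-O7 forms. One must go: C9-O6 breaks. That is the whole skeleton of the change, and I want to see it in the structures before I ask about any energy.

The starting molecule is `C[O:6][CH:9]([C:1](O)=[O:7])[CH:8]=[C:2]=O`. C9 carries three things: the methoxy oxygen O6, the acid carbon C1, and C8. C8 is doubly bonded to C2, and C2 is doubly bonded to its own terminal oxygen. C1 carries a hydroxyl group and the carbonyl oxygen O7.

The product is `C[O:6][C:1]1(O)[O:7][C:2](=O)[CH:8]=[CH:9]1`. Here O7 bridges C1 and C2, so a five-membered ring of C1, O7, C2, C8 and C9 has closed. The methoxy group has left C9 and now stands on C1, next to the hydroxyl group. I check the rest. C1-O7 drops to a single bond. C2-C8 drops to a single bond. C9-C8 rises to a double bond. C2 keeps its outer oxygen as a carbonyl.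

So two events share one step: a ring closure by O7 onto C2, and a shift of O6 from C9 to its neighbour C1. At the saddle point the reacting atoms form a ring of six atoms. I count them: C1, O7, C2, C8, C9 and O6. Six. Good.

The saddle point and the minima on both sides of it were optimised at B3LYP-D3(BJ)/def2-SVP. Every other level is a single point on those geometries. Now my questions. How high is the climb at the geometry's own level? What does each other level make of it? Which way does each one move the number, and by how much?

I fix the convention once: barriers are counted from the minimum at the reactant end of the path; unless something else is named they are given in electronic energy, in the gas phase, at B3LYP-D3(BJ)/def2-SVP.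

For the barriers, the calculation gives this much: with the saddle point and the minima on both sides kept as optimised at B3LYP-D3(BJ)/def2-SVP, the barrier in electronic energy above the minimum at the reactant end of the path in the gas phase comes to 29.1 kcal/mol at B3LYP-D3(BJ)/def2-SVP, 29.1 kcal/mol at B3LYP/def2-SVP, 35.3 kcal/mol at M06-2X/def2-TZVP and 32.4 kcal/mol at ωB97M-V/def2-TZVP.

Next the reaction energies, in the same order of levels. At the geometry's own level the calculation gives a reaction energy of -15.8 kcal/mol in electronic energy between the minima at the two ends of the path at B3LYP-D3(BJ)/def2-SVP in the gas phase. Next it gives a reaction energy of -15.8 kcal/mol in electronic energy between the minima at the two ends of the path at B3LYP/def2-SVP//B3LYP-D3(BJ)/def2-SVP in the gas phase. Then comes a reaction energy of -18.2 kcal/mol in electronic energy between the minima at the two ends of the path at M06-2X/def2-TZVP//B3LYP-D3(BJ)/def2-SVP in the gas phase. The fourth entry is a reaction energy of -17.9 kcal/mol in electronic energy between the minima at the two ends of the path at ωB97M-V/def2-TZVP//B3LYP-D3(BJ)/def2-SVP in the gas phase.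

Now the shifts of the barrier against the geometry's own level. By the calculation, going from B3LYP-D3(BJ)/def2-SVP to B3LYP/def2-SVP//B3LYP-D3(BJ)/def2-SVP, in electronic energy in the gas phase, moves the barrier, counted from the minimum at the reactant end of the path, by 0.0 kcal/mol, which counts as about the same. For the next level, going from B3LYP-D3(BJ)/def2-SVP to M06-2X/def2-TZVP//B3LYP-D3(BJ)/def2-SVP, in electronic energy in the gas phase, raises the barrier, counted from the minimum at the reactant end of the path, by 6.2 kcal/mol. And for the fourth, going from B3LYP-D3(BJ)/def2-SVP to ωB97M-V/def2-TZVP//B3LYP-D3(BJ)/def2-SVP, in electronic energy in the gas phase, raises the barrier, counted from the minimum at the reactant end of the path, by 3.3 kcal/mol.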